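Let's begin with what the forecaster had on the desk: the two structures, the bonds that change, the level, the medium and the question. What was missing? Every number of the calculation. You start from the same place, with this reaction:

`[C@@H]12C=C[C@H](C[C@@H]2[CH:5]=[O:4])C1.[N:9]1([C:7]2CCCC[CH:2]=2)[C@H]([C:1]([OH:10])=O)CCC1>>[C@@H:5]([OH:4])([C@@H:2]1CCCC/[C:7]1=[N+:9]1\[C@@H](CCC1)[C:1]([O-:10])=O)[C@H]1C[C@@H]2C[C@H]1C=C2`

The drawing shows an addition of a proline enamine to an aldehyde.

What can you read off the drawing? On the left stands the substrate, an aldehyde on a bicyclic frame, with C5 as the aldehyde carbon and O4 as its oxygen. Next to it stands the cyclohexanone proline enamine. There N9 belongs to the five-membered ring of proline and is bonded to C7, C7 is double-bonded to C2 in a six-membered ring, and the acid group carries H10 on O10. In the product, C5-C2 is a new bond, O4-H10 is a new bond and H10-O10 is lost. N9-C7 turns into a double bond, C7-C2 falls to a single bond and O4-C5 becomes a single bond. N9 bears a formal plus charge and O10 a formal minus charge.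

How high should the barrier be? The forecaster pictured a cyclic arrangement with C2 attacking C5 and the acid passing H10 to O4. The forecaster assumed that the acid would hold the aldehyde oxygen in the reactants, so that this contact would give no extra help at the transition state. The forecaster reasoned that charge separation should be poorly supported in the gas phase. It thought that the internal proton transfer would limit that cost by keeping the iminium and the carboxylate close as a tight ion pair. It expected the branched carbon at the aldehyde to add some cost next to the enamine ring. It judged that the loss of the carbonyl pi bond would be only partly repaid at the saddle point. It expected some entropy penalty from soft modes frozen by the ring-like ordering. The forecaster concluded with one figure for the barrier.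

And the lengths? The forecaster reasoned that C5-C2 should be well developed at the saddle point because alkoxide charge would have to build while the acid kept its proton. It expected H10-O10 to be clearly stretched because a bare alkoxide would be much more basic than a carboxylate and would draw H10 across.

Now to the calculation, with one convention for its energies: the zero is the complex of the two partners, with gas-phase free energy (298 K and 1 atm, low modes treated after Grimme). The neural network potential OrbMol v2 provided both geometries and energies.

So how large is the barrier? The calculation finds a 12.3 kcal/mol barrier. The blind forecast of 14.0 kcal/mol for the barrier ended up 1.7 kcal/mol too high. For the two sides of the step you get a reaction energy that comes to 0.9 kcal/mol from the first minimum to the last. The start is one located arrangement of the partners, in one conformer, which need not be the lowest.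

Turn now to the saddle point, with one more convention: bond orders are Wiberg's, from GFN2-xTB. What about the new carbon-carbon bond? The optimised structure shows C5-C2 measuring 2.01 Å in the transition state. The guess of 2.00 Å for C5-C2 ended up 0.01 Å too short. In the product you find a C5-C2 separation of 1.57 Å at the path's product end. At the transition state you can also read C5-C2 with a bond order of 0.42 at the saddle, beside O4-C5 with a bond order of 1.43. Around the enamine nitrogen, the same structure has N9-C7 with a bond order of 1.37 and C7-C2 with a bond order of 1.34.

And the proton? On the side of O4, the saddle point has an O4-H10 length of 1.41 Å at the saddle, and the product has an O4-H10 length of 0.99 Å at the product end. The bond orders at the transition state are O4-H10 with a bond order of 0.22 at the saddle, H10-O10 with a bond order of 0.62 and O10-C1 with a bond order of 1.25. Compare the two distances to H10: H10-O10 at the saddle point, 1.06 Å, is shorter than O4-H10, 1.41 Å. On the side of the acid, the reactant has an H10-O10 separation of 0.99 Å at the reactant end. The saddle point has H10-O10 at 1.06 Å in the transition state. The guess of 1.25 Å for H10-O10 ended up 0.19 Å too long. The potential imitates ωB97M-V in def2-TZVPD. A correction fitted to DFT on steps of this kind lowered the energy of the saddle point by three tenths of a kcal/mol.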